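The bonds that form and break come first, and they are read from the step itself, a cobalt hydride complex that holds a terminal alkene side-on: `[CoH:3]<-1(<-[P:1](C)(C)C)(<-[C-:6]#[O+])(<-[C-]#[O+])<-[CH:4](=[CH2:2]1)Cn1c(c2ccccc2c(n1)Cc1ccccc1Cl)=O>>[Co:3]([C@H:4](Cn1nc(Cc2c(Cl)cccc2)c2c(c1=O)cccc2)[CH3:2])(<-[P:1](C)(C)C)(<-[C-]#[O+])<-[C-:6]#[O+]`

C2-H3 forms while Co3-H3 and Co3-C2 turn into an agostic contact. The step is an insertion of an alkene into a cobalt-hydrogen bond that gives the branched alkyl.

Next comes what sits on the metal. In the starting complex Co3 holds trimethylphosphine and two carbon monoxide ligands, and the same cobalt also carries H3 and the alkene C4-C2. C6 is the carbon of one of those carbonyl ligands, and P1 is the phosphorus of the phosphine. In the alkene, C2 is the terminal methylene carbon, while C4 bears a methylene link to the ring nitrogen of a phthalazinone group, which in turn carries a chlorobenzyl group. In the product drawing C4 is bonded to Co3 as an alkyl carbon and is a stereocentre, and C2 has become a methyl carbon that holds the former H3. The moving atoms are therefore named: H3, C2, C4 and the cobalt, with the phthalazinone group as a passenger.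

Both geometries and energies were taken from OrbMol v2, a neural network potential; OrbMol v2 approximates ωB97M-V/def2-TZVPD, and a small network taught at this level on like steps corrected geometries and energies alike.

The drawing leaves several matters open, and each can be put as a question. How do the ligands sit around the cobalt? At the start P1 stands beside H3 on Co3, and at the end it still stands beside H3. How many ligand arrangements enter the calculation? One arrangement of the ligands was computed. How does the alkene lie against the Co3-H3 bond? The alkene starts turned across the bond from Co3 to H3 and has not fully lined up at the transition state. Were other sites of the substrate tested? No other reactive group of the molecule was tried. Which spin state does the metal carry? All three points were calculated as singlets. Does H3 leave the metal altogether at the end? It is not drawn, but at the end H3 and C2 are still held by Co3, an agostic contact.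

This is one step of the cycle, from a complex treated as formed.

The shape at the three points can now be followed, beginning with the atoms that carry the hydrogen across. C2-H3 is 1.61 Å in the transition structure and 1.16 Å in the product form. Co3-H3 is 1.47 Å in the reactant form, 1.48 Å at the transition state and 1.75 Å in the product form. Co3-C2 is 2.04 Å in the reactant form, 2.07 Å in the transition state and 2.20 Å in the product form. Within the former alkene, in the reactant form C4-C2 is 1.40 Å, at the saddle point 1.42 Å, in the product form 1.50 Å. The remaining contacts at the metal complete the picture. Co3-C4 runs from 2.04 Å in the transition structure to 1.96 Å in the product form. Co3-C6 comes to 1.78 Å in the transition state, against 1.81 Å in the reactant form and 1.76 Å in the product form. In the reactant form Co3-P1 is 2.16 Å, at the transition state 2.21 Å, in the product form 2.21 Å.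

The energies finish the answer. Values are gas-phase electronic energy, measured from the first minimum. The path passes through a saddle point 14.3 kcal/mol above the start. The path was traced from one initial conformer. The step ends 3.6 kcal/mol above its start. Zero-point energy is not part of the electronic energies, and a hydrogen moves in this step. The calculation did not choose which carbon ends on cobalt; the drawing set it.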